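`C[Si](C)(C)O[C:7]1=[CH:6][C@@H:1](C)[S:2](=O)(=O)[CH2:3]1>>C[Si](C)(C)O[C:7](/[CH:6]=[CH:1]/C)=[CH2:3].O=[S:2]=O`

`C[C@H:1]1[CH:6]=[C:7](c2ccncc2)[CH2:3][S:2]1(=O)=O>>C/[CH:1]=[CH:6]/[C:7](c1ccncc1)=[CH2:3].O=[S:2]=O`

The pair shown is made of two reactions of a single class: each time, from left to right as drawn, a cheletropic loss of sulfur dioxide from a 3-sulfolene to a diene.

The single change between the two structures is the group on C7: the trimethylsiloxy member carries a trimethylsiloxy group there, bound through its oxygen, and the 4-pyridyl member carries a 4-pyridyl ring, bound through the ring carbon opposite the nitrogen. On the left-hand side of each reaction stands one molecule, a five-membered ring of C1, S2, C3, C7 and C6, with two oxygens on S2 and a methyl group on C1. On the right-hand side stand two molecules: sulfur dioxide and an open-chain diene whose four-carbon backbone runs C3, C7, C6, C1. In both reactions C1-S2 and C3-S2 break. C1-C6 rises to a double bond, C7-C3 rises to a double bond, and C6-C7 drops to a single bond. On both sides the group sits directly on C7, an atom whose bonds to C6 and C3 change. C7 is also next to C3, one of the two carbons bonded to S2 on the left-hand side.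

Lower means more negative or less positive, and a lower member is named only where the two differ by more than 1.0 kcal/mol; a reaction energy is, for both members, the difference between the separate, relaxed molecules of the two sides, left-hand side subtracted from right-hand side; the structures of reactants and products were optimised once, at B3LYP-D3(BJ)/def2-SVP, and both levels use them; gas phase and electronic energy are common to the four reaction energies.

At B3LYP/def2-SVP, 0.1 kcal/mol is computed as the reaction energy of the trimethylsiloxy member, 2.2 kcal/mol as that of the 4-pyridyl member: a difference of 2.1 kcal/mol, and the trimethylsiloxy member lies lower.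

The trimethylsiloxy member's reaction energy at B3LYP-D3(BJ)/def2-SVP amounts to 8.6 kcal/mol, the 4-pyridyl member's to 9.7 kcal/mol: a difference of 1.1 kcal/mol, and the trimethylsiloxy member lies lower.

The difference, the 4-pyridyl member's reaction energy less the trimethylsiloxy member's, is itself a reaction energy: that of a formal exchange, the 4-pyridyl member's reaction run forwards and the trimethylsiloxy member's run backwards.

The step from B3LYP/def2-SVP to B3LYP-D3(BJ)/def2-SVP changes the reaction energy of the trimethylsiloxy member by +8.5 kcal/mol and that of the 4-pyridyl member by +7.5 kcal/mol; with its sign, the difference is +2.1 kcal/mol before and +1.1 kcal/mol after the change, 1.0 kcal/mol apart.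

Within the class (438 counted pairs from 294 reactions), by size, reaction energies shift by 7.8 kcal/mol in the median and differences change by 0.4 kcal/mol; eight in ten differences change by no more than 1.1 kcal/mol; for the 334 pairs that can be ranked at B3LYP/def2-SVP, the ranking at B3LYP-D3(BJ)/def2-SVP is the same in 312, reversed in none and too close to call in 22; this pair is one of the pairs counted for the class.

If a further pair from the class is to be judged, the difference at B3LYP/def2-SVP serves as the estimate at B3LYP-D3(BJ)/def2-SVP, to within 1.1 kcal/mol eight times out of ten; of the 334 ranked pairs the ranking survives in 312; for a single reaction energy the median shift is 7.8 kcal/mol: at least twice a difference's 0.4 kcal/mol; the counts compare one setting with the other and give no verdict on either level.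

For this pair the rule is off by 1.0 kcal/mol, a miss within the 1.1 kcal/mol that covers eight pairs in ten; the ranking is the same both times: the trimethylsiloxy member lies lower at B3LYP/def2-SVP and at B3LYP-D3(BJ)/def2-SVP.

How often such an estimate holds was counted on some computed cases of the class; for further cases it may hold less often.

On the same geometries the more reliable ωB97M-V/def2-TZVP gives reaction energies of +16.6 kcal/mol for the trimethylsiloxy member and +17.7 kcal/mol for the 4-pyridyl member.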